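Start with the drawing and with what sits on the reacting atoms: `[CH:6]#[N+:4][O-:2].CCS(=O)(=O)[C:8]#[N:7]>>CCS(=O)(=O)[c:8]1[o:2][n:4][cH:6][n:7]1`. As drawn, from left to right, this step is a 1,3-dipolar cycloaddition of a nitrile oxide to a nitrile. On the left stand two small molecules. The nitrile oxide `[CH:6]#[N+:4][O-:2]` is the bare parent: its carbon C6 carries one hydrogen beside the triple bond to N4, and N4 carries O2, with a positive formal charge on N4 and a negative one on O2. The nitrile `CCS(=O)(=O)[C:8]#[N:7]` is ethylsulfonyl cyanide: C8, the carbon of the cyano group, is bonded directly to the sulfur of an ethylsulfonyl group, and that sulfur bears two oxygens and the ethyl chain. N7, the other end of the triple bond, has no further substituent. On the right stands one molecule, `CCS(=O)(=O)[c:8]1[n:7][cH:6][n:4][o:2]1`, with a ring of five atoms and no formal charges. The ring runs O2, N4, C6, N7, C8 and back to O2, with the hydrogen on C6 and the ethylsulfonyl group on C8. Two bonds are new: C6-N7 joins the carbon of the nitrile oxide to the nitrogen of the nitrile, and O2-C8 joins the oxygen of the nitrile oxide to the nitrile carbon. No bond is gone outright: C6-N4 and N7-C8, each drawn triple on the left, are ring bonds on the right. Both levels are run on one set of geometries, from B3LYP-D3(BJ)/def2-SVP; the comparison is of electronic energies in the gas phase; by reaction energy is meant the difference between the separate, relaxed molecules of the two sides. This step's reaction energy is -58.1 kcal/mol at B3LYP-D3(BJ)/def2-SVP and -61.2 kcal/mol at ωB97M-V/def2-TZVP, a shift of -3.1 kcal/mol. Over 66 counted steps of this class, the median shift is -4.7 kcal/mol and eight of ten fall between -5.3 kcal/mol and -3.6 kcal/mol; this step, one of those counted, lies over that span. On a further step of the class, the estimate of the reaction energy at ωB97M-V/def2-TZVP is the value at B3LYP-D3(BJ)/def2-SVP less 4.7 kcal/mol, usually to within 1.1 kcal/mol, as far as that span reaches from the median; what the margin covers is the shift's spread among the counted steps, not the error of either level. On this step: -58.1 kcal/mol less 4.7 kcal/mol gives -62.8 kcal/mol, against -61.2 kcal/mol at ωB97M-V/def2-TZVP, 1.6 kcal/mol away, outside the margin.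

How often such an estimate holds was counted on some computed cases of the class; for further cases it may hold less often.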